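What could a forecaster see here? Only the drawn structures and the bonds that change; it could see no length, no charge and no energy. Those structures are `CC(=O)[N-:7][N+:8](C)=[CH2:4].c1cncc([C:5]#[CH:6])c1>>CC(=O)[N:7]1[N:8](C)[CH2:4][C:5](c2cccnc2)=[CH:6]1`.

As drawn, from left to right, this step is a 1,3-dipolar cycloaddition of an azomethine imine to an alkyne.

Partner A is `[CH2:4]=[N+:8](C)[N-:7]C(C)=O`, which bears C4, N7 and N8, and partner B is `[CH:6]#[C:5]c1cccnc1`, which bears C5 and C6. Partner A carries an acetyl group on N7 and a methyl group on N8, and C4 is a methylene end. In partner B, C5 bears the pyridine ring and C6 bears a hydrogen. Two new bonds must form, C4-C5 and N7-C6. The product as drawn holds a five-membered ring.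

From these structures alone, what would one expect? The forecaster reasoned that the acetyl group should spread out the negative charge on N7 and leave partner A less reactive. It reasoned that the pyridine ring should activate the alkyne only weakly. The forecaster concluded that the barrier should be raised on both counts, and that the cost of joining two molecules should inflate it further. As to the geometry, the forecaster mistook C4 for the most nucleophilic end of partner A; in an azomethine imine that end is the terminal nitrogen, here N7. It expected C4-C5 to be the shorter forming bond at the transition state, and that N7-C6 should be the longer because the acetyl group draws on N7. The forecaster reasoned that the step should release much energy, and that the transition state should be early.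

Three things now have to be known: how high, how long and how far. The terms must be fixed ahead of any height: what follows is free energy (harmonic, 1 M) at ωB97M-V/def2-TZVP on geometries from B3LYP-D3(BJ)/def2-SVP in the gas phase, with each barrier counted from the complex of the two partners, wherever nothing else is named. Is there one barrier to ask about, or several? The path runs in one stage, with a single imaginary frequency of 319i cm-1 at the saddle point. Which pair of frontier orbitals stands closer in energy across the two partners? The gap from the HOMO of partner A to the LUMO of partner B at B3LYP-D3(BJ)/def2-SVP, 4.6 eV, is smaller than the gap from the HOMO of partner B to the LUMO of partner A at B3LYP-D3(BJ)/def2-SVP, 5.2 eV.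

What does it cost to bring the two partners into shape at the saddle point, and what is paid back? The 11.7 kcal/mol of electronic energy to distort partner A, the 8.4 kcal/mol of electronic energy to distort partner B and the electronic interaction energy of -12.4 kcal/mol between them add up to the barrier of 7.7 kcal/mol in electronic energy above the separated molecules at B3LYP-D3(BJ)/def2-SVP in the gas phase. That figure still leaves open the height that matters for the forecast. Counted from the complex, the calculation arrives at a barrier of 17.4 kcal/mol at ωB97M-V/def2-TZVP//B3LYP-D3(BJ)/def2-SVP in the gas phase, in free energy (harmonic, 1 M), above the complex of the two partners. The blind forecast of 24.0 kcal/mol for the barrier in free energy (harmonic, 1 M) above the complex of the two partners at ωB97M-V/def2-TZVP//B3LYP-D3(BJ)/def2-SVP in the gas phase was 6.6 kcal/mol too high. And what waits at the far end of the path? The profile closes with a -51.8 kcal/mol reaction energy at ωB97M-V/def2-TZVP//B3LYP-D3(BJ)/def2-SVP in the gas phase, in free energy (harmonic, 1 M), between the minima at the two ends of the path.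

Now the geometry, one bond at a time. The optimised structure has a C4-C5 distance of 2.37 Å at the transition state. The forecast of 2.20 Å for C4-C5 was 0.17 Å too short. In the other forming bond, the same structure has an N7-C6 distance of 2.14 Å. The forecast of 2.55 Å for N7-C6 was 0.41 Å too long. What are these distances to be held against? The product end supplies a C4-C5 distance of 1.52 Å at the product end of the path and an N7-C6 distance of 1.39 Å.

Distances alone leave one question open, and a measure has to be named for it: by bond order is meant the Wiberg bond order in the IAO basis, by charge the IAO charge, at B3LYP-D3(BJ)/def2-SVP. At the saddle point the forming bonds show a bond order of 0.24 for C4-C5 at the transition state and a bond order of 0.32 for N7-C6. The two other bonds worth checking show a bond order of 1.48 for C4-N8 and a bond order of 2.48 for C5-C6. Which motion carries the molecule over the saddle point? Of the stretching of the two forming bonds in the imaginary mode, C4-C5 makes up 67%. Do the two bonds keep pace with each other? Along the path N7-C6 and C4-C5 change together. How far have they come? C4-C5 stands at 23% of its change in bond order at the transition state, and N7-C6 stands at 28% of its change in bond order. On average the two forming bonds stand at 25% of their change in bond order. As to the look of this saddle point, the blind forecast that the transition state would be early holds: this is an early transition state.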